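`O=[C:3]=[CH:9]/[CH:1]=[CH:4]\[CH:6]=[CH:5]/Oc1ccccc1`

Bonds to make and break, by label: C3-C5 has to be made, and the chain C3-C9, C9-C1, C1-C4, C4-C6, C6-C5 has to be rewritten, in `O=[C:3]=[CH:9]/[CH:1]=[CH:4]\[CH:6]=[CH:5]/Oc1ccccc1>>O=[C:3]1[CH:9]=[CH:1][CH:4]=[CH:6][C@@H:5]1Oc1ccccc1`. The step drawn here, read from left to right, is a six-electron ring closure of a dienylketene to a cyclohexa-2,4-dienone. Left side: an open chain of six carbons, with C3 at one end and C5 at the other. C3 is the ketene carbon that bears the oxygen, doubly bonded to that oxygen and to C9, and it carries no hydrogen. C9, C1, C4 and C6 each carry one hydrogen. C5 carries one hydrogen and a phenoxy group, whose oxygen links it to a benzene ring. Right side: a six-membered ring of carbon atoms, in the order C3, C9, C1, C4, C6, C5, with C3 now a ketone carbon. The one new sigma bond is C3-C5, and it joins the two ends of the chain. No pair of atoms bonded on the left comes apart. C3-C9 drops to a single bond, C1-C4 drops to a single bond and C6-C5 drops to a single bond. C9-C1 rises to a double bond, and C4-C6 rises to a double bond. C5 now has four different neighbours, namely C3, C6, the phenoxy oxygen and a hydrogen, and the product is drawn with one defined configuration there. The comparison is of electronic energies in the gas phase; a reaction energy is the difference between the reactant and the product, each at its lowest located minimum; the geometries come from B3LYP-D3(BJ)/def2-SVP and stay the same at both levels. The reaction energy of this step is -16.3 kcal/mol at B3LYP-D3(BJ)/def2-SVP, -13.4 kcal/mol at B3LYP-D3(BJ)/def2-TZVP, a shift of +2.9 kcal/mol. For this class (127 counted steps), the same change of level shifts the reaction energy by +3.3 kcal/mol in the median, by +2.5 kcal/mol to +4.2 kcal/mol in eight of ten; this step is among those counted and lies inside that span. For a further step in this class, the reaction energy at B3LYP-D3(BJ)/def2-TZVP is estimated as the one at B3LYP-D3(BJ)/def2-SVP plus 3.3 kcal/mol, allowing 0.9 kcal/mol, as far as that span reaches from the median; the margin is on the shift between the two levels alone, not on how accurate either level is. This step by the rule: -16.3 kcal/mol plus 3.3 kcal/mol comes to -13.0 kcal/mol; the value computed at B3LYP-D3(BJ)/def2-TZVP is -13.4 kcal/mol; 0.4 kcal/mol apart, inside the margin.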